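Let me write the step down: `C=[C:3]([O:7]N)[CH2:2][NH:9]C>>C=[C:3]([NH:9]C)[CH2:2][O:7]N`.

The forecaster thought of a swap of two groups between neighbouring carbons. I check that against the drawing. In the reactant O7 sits on C3 and N9 sits on C2. In the product O7 sits on C2 and N9 sits on C3. N9-C3 and C2-O7 form. C3-O7 and C2-N9 break. C3 keeps its double bond to the methylene end on both sides. O7 keeps its amino nitrogen, and N9 keeps its methyl group. I take all four changes in one step.

Now the forecaster's reasoning. The forecaster pictured both groups bridging the two carbons at once. Each group would be partly bonded to both carbons. It reasoned that such a double shift would be forbidden in the simple suprafacial sense. It expected the lone pairs on oxygen and nitrogen to help the carbons during the shift. It also judged that breaking two strong carbon-heteroatom bonds at once would be costly. It guessed a figure for the barrier from that cost.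

Next it turned to the oxygen. The forecaster pictured O7 roughly midway between the two carbons. It expected both partial bonds to O7 to be stretched beyond a normal carbon-oxygen single bond. It expected the two to be nearly equal in length. The forecaster assumed that the exchange would be nearly thermoneutral. It inferred a central transition state from that and from the midway oxygen.

Now I go to the calculation. Energies are given in electronic energy at ωB97M-V/def2-TZVP//B3LYP-D3(BJ)/def2-SVP in the gas phase, unless something else is named, and a barrier is counted from the minimum at the reactant end of the path.

I start with the two ends of the step. The calculation gives a reaction energy in electronic energy between the minima at the two ends of the path at ωB97M-V/def2-TZVP//B3LYP-D3(BJ)/def2-SVP in the gas phase that comes to -2.1 kcal/mol.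

Now the height of the climb. The computed path carries a 98.9 kcal/mol barrier in electronic energy above the minimum at the reactant end of the path at ωB97M-V/def2-TZVP//B3LYP-D3(BJ)/def2-SVP in the gas phase. The blind forecast of 45.0 kcal/mol for the barrier in electronic energy above the minimum at the reactant end of the path at ωB97M-V/def2-TZVP//B3LYP-D3(BJ)/def2-SVP in the gas phase was 53.9 kcal/mol too low.

I move to the geometry, and the oxygen comes next. The bond to watch is C3-O7, which breaks. The structure opens with C3-O7 measuring 1.38 Å at the reactant end of the path. The optimised geometry then has C3-O7 measuring 2.60 Å at the transition state. The forecast of 1.95 Å for C3-O7 was 0.65 Å too short.

Now the new bond on the same oxygen. The optimised geometry has C2-O7 measuring 2.51 Å. The forecast of 1.98 Å for C2-O7 was 0.53 Å too short. Then comes C2-O7 measuring 1.40 Å at the product end of the path. I set the two oxygen contacts side by side: C3-O7 at the transition state, 2.60 Å, is longer than C2-O7, 2.51 Å.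

The nitrogen side is next. Here I read N9-C3 measuring 1.47 Å at the transition state and C2-N9 measuring 1.64 Å. The reacting atoms C2, C3, N9 and O7 form a ring of four atoms at the transition state.

The lengths are done, and I turn to the electrons. By bond order is meant the Wiberg bond order in the IAO basis, by charge the IAO charge, at B3LYP-D3(BJ)/def2-SVP. Oxygen starts with a charge of -0.29 e on O7 at the reactant end of the path, and then I read a charge of -0.69 e on O7 at the transition state. Nitrogen starts with a charge of -0.38 e on N9 at the reactant end of the path, and then I read a charge of -0.16 e on N9 at the transition state.

What moves at the top of the climb? The transition state has a single imaginary frequency of 376i cm-1. Of the stretching of the four forming and breaking bonds in the imaginary mode, C2-N9 makes up 56%, and of the stretching of the four forming and breaking bonds in the imaginary mode, C2-O7 makes up 35%.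

Now I go bond by bond. C3-O7 has made 95% of its change in bond order at the transition state, and N9-C3 has made 76% of its change in bond order. C2-N9 has made 28% of its change in bond order, and C2-O7 has made 8% of its change in bond order. The bond order of C2-O7 at the transition state, 0.10, is smaller than that of N9-C3, 0.88. The bond order of C2-N9 at the transition state, 0.73, is larger than that of C3-O7, 0.08. On average the four forming and breaking bonds stand at 52% of their change in bond order at the transition state. On the place of the transition state along the path, the blind forecast that the transition state would be central holds: the saddle point is central.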